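Start with what hangs on the atoms that react. In the pyrone `O=c1o[cH:3][cH:5][cH:1][c:9]1F`, fluorine sits on C9, and C9 has the carbonyl carbon of the ester group right beside it on one side and C1 on the other. At the other end of the reacting diene, C3 carries one hydrogen and is bonded straight to the ring oxygen. C5 and C1, the two carbons in between, each carry one hydrogen. The pyrone is a six-membered ring of five carbons and one oxygen, with the carbonyl oxygen outside the ring. The alkyne `[CH:2]#[CH:7]` is bare: C2 and C7 each carry one hydrogen, with no group on either end.

The reaction as drawn is `O=c1o[cH:3][cH:5][cH:1][c:9]1F.[CH:2]#[CH:7]>>O=C1O[C@H:3]2[CH:5]=[CH:1][C@:9]1(F)[CH:2]=[CH:7]2`.

The step drawn here, read from left to right, is a Diels-Alder reaction of a 2-pyrone with an alkyne.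

Read the labels across the arrow. Two bonds form: C9-C2 and C3-C7. Each new bond joins an end of the diene to an end of the alkyne, the fluorine-bearing carbon C9 to C2 and the oxygen-bearing carbon C3 to C7. No bond is drawn as breaking in this step, and every atom of both molecules stays in the product `O=C1O[C@H]2C=C[C@]1(F)C=C2`.

Around the old ring the double bonds move. C9-C1 drops to a single bond, C5-C3 drops to a single bond, and C1-C5 rises to a double bond. The old ring ends up with one double bond between carbons, C5 to C1, where the pyrone had two. C2-C7 starts as the triple bond of the alkyne and is drawn as a double bond in the product.

The product is a bridged lactone. C3 and C9 are joined by three bridges of two atoms each: C5 and C1 in one, C2 and C7 in another, and the ring oxygen with the carbonyl carbon in the third. The ester group stays whole, its carbonyl carbon still bonded to C9 and its ring oxygen still bonded to C3. C9 now carries four groups: fluorine, the carbonyl carbon, C1 and C2. C3 carries hydrogen, the ring oxygen, C5 and C7. Both are drawn as stereocentres in the product, and the fluorine ends up on a bridgehead, right beside the carbonyl carbon.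

Counted from the complex of the two partners, the energies are electronic, at B3LYP-D3(BJ)/def2-SVP in the gas phase; how far a bond has come is measured by the share made of its change in Wiberg bond order from end to end of the path.

22.4 kcal/mol is the barrier, -33.6 kcal/mol the reaction energy.

At the saddle point C9-C2 measures 2.24 Å (bond order 0.30) and C3-C7 measures 2.19 Å (bond order 0.35).

On the mean the two forming bonds have come 33% of their way at the saddle point; the 375 steps of its class computed alike show a median of 33%, eight of ten between 31% and 34%: this step lies at that median.

Up to a reaction energy of -32.2 kcal/mol, their median, these steps make up the more downhill half, with saddle points at a median of 32%; the other half at 34%: in this class the bonds have come less far at the saddle points of the more downhill steps; this step is of the more downhill half.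

Beside two other classes computed alike, from the most downhill on, each with its median reaction energy and the median of how far the bonds have come at its saddle points: 69 steps of the kind a 1,3-dipolar cycloaddition of a nitrile oxide to a nitrile: -52.6 kcal/mol, 21%; this step's own class, 375 steps: -32.2 kcal/mol, 33%; 70 steps of the kind a sulfoxide syn elimination: +1.4 kcal/mol, 50%.

In this step's class the bonds have come within 2 points of the class's median in eight of ten or more of the steps: so much to allow for on a next step of the class; less far the more downhill that next step is. At the more reliable ωB97M-V/def2-TZVP the median reaction energy for the sulfoxide syn elimination would be about +10 kcal/mol in place of +1.4 kcal/mol.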